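`C[SiH:9](C)[CH2:7][C:4](c1cccc([N+](=O)[O-])c1)=[O:6]`

One bond has to be made and one has to be broken here: Si9-O6 forms and Si9-C7 breaks, in the reaction `C[SiH:9](C)[CH2:7][C:4](c1cccc([N+](=O)[O-])c1)=[O:6]>>C[SiH:9](C)[O:6][C:4](c1cccc([N+](=O)[O-])c1)=[CH2:7]`. As drawn, from left to right, this step is a 1,3-shift of a silyl group from carbon to oxygen. In the reactant, Si9 carries two methyl groups and one hydrogen and is bonded to the methylene carbon C7. C7 is joined to C4, and C4 carries the carbonyl oxygen O6 and an aryl ring with a nitro group. Si9, C7, C4 and O6 thus form a chain of four atoms, with Si9 at one end and O6 at the other. In the product, Si9 is bonded to O6, and C7 is a methylene end that still carries its two hydrogens. As drawn, C7-C4 rises to a double bond and C4-O6 drops to a single bond. The two methyl groups and the hydrogen stay on Si9, and the ring with its nitro group is drawn alike on both sides. What remains open lies beyond the drawing: where the transition state stands, what its geometry is, and how high it is.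

For the energies that come, barriers are counted from the minimum at the reactant end of the path; unless something else is named they are given in electronic energy, in the gas phase, at B3LYP-D3(BJ)/def2-SVP. For the changing bonds, the bond orders are of Wiberg's kind, in the IAO basis. Along the path the bonds change in one stage.

Along the computed path, the atoms to watch are Si9, O6 and C7: 26% into the stretch of the path in which the bonds change, the electronic energy at B3LYP-D3(BJ)/def2-SVP in the gas phase stands at 24.2 kcal/mol above the minimum at the reactant end of the path; Si9-O6 is 2.21 Å long (bond order 0.18), Si9-C7 is 2.03 Å long (0.72). Where on this path does the transition state stand? The transition state lies at 55% of the stretch of the path in which the bonds change. What do Si9-O6 and Si9-C7 look like at that point? 55% into the stretch of the path in which the bonds change, the electronic energy at B3LYP-D3(BJ)/def2-SVP in the gas phase stands at 34.1 kcal/mol above the minimum at the reactant end of the path; Si9-O6 is 1.98 Å long (bond order 0.41), Si9-C7 is 2.29 Å long (0.37). How high is the transition state? The calculation gives a 34.1 kcal/mol barrier in electronic energy above the minimum at the reactant end of the path at B3LYP-D3(BJ)/def2-SVP in the gas phase. Beside it stands a 30.6 kcal/mol barrier in electronic energy above the minimum at the reactant end of the path at ωB97M-V/def2-TZVP//B3LYP-D3(BJ)/def2-SVP in the gas phase. Judged by the bonds, is this transition state early, central or late? Judged by how far the bond changes have come at the transition state, 54% on average (under 40% early, over 60% late), the transition state is central; the per cent of the stretch says where it lies on the way, which is another measure.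

Then the view goes to Si9, O6 and C7 once more: 96% into the stretch of the path in which the bonds change, the electronic energy at B3LYP-D3(BJ)/def2-SVP in the gas phase stands at 16.3 kcal/mol above the minimum at the reactant end of the path; Si9-O6 is 1.77 Å long (bond order 0.69), Si9-C7 is 2.74 Å long (0.04). The point at 96% of that stretch is not the path's end: its energy stands 22.8 kcal/mol above the minimum at the product end of the path. The step as a whole comes to a -6.5 kcal/mol reaction energy in electronic energy between the minima at the two ends of the path at B3LYP-D3(BJ)/def2-SVP in the gas phase.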